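`C/[CH:4]=[CH:7]/CC#N.Fc1c(F)c(F)c([C:5](=[O:9])[O:10][OH:1])c(F)c1F>>C[C@@H:4]1[C@@H:7](CC#N)[O:1]1.Fc1c(F)c(F)c([C:5]([OH:9])=[O:10])c(F)c1F`

`C/[CH:4]=[CH:7]/CC#N.Clc1ccc([C:5](=[O:9])[O:10][OH:1])cc1>>C[C@@H:4]1[C@@H:7](CC#N)[O:1]1.Clc1ccc([C:5]([OH:9])=[O:10])cc1`

The two reactions drawn here belong to one class: read from left to right, each is an epoxidation of an alkene by a peracid (the Prilezhaev reaction).

Both the pentafluorophenyl member and the 4-chlorophenyl member start from the same alkene, with a methyl group on C4 and a cyanomethyl group on C7. Both also use the same working end on the peracid: C5 is the carbonyl carbon, double-bonded to O9 and single-bonded to O10, and O10 is joined to O1, which carries H1.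

The bond changes are the same in each case. O1 is handed over to the alkene, with C4-O1 and C7-O1 forming while C4-C7 drops to a single bond. O1-O10 breaks and O1-H1 breaks, and H1 moves to O9, where H1-O9 forms. On the peracid side, C5-O9 drops to a single bond and O10-C5 rises to a double bond.

The one change between the two is the aromatic ring attached to C5. In the pentafluorophenyl member, that ring has fluorine on each of its five free positions. In the 4-chlorophenyl member, it has chlorine opposite the ring carbon attached to C5 and hydrogen on the other four positions. C5 forms and breaks no bond as drawn, and it stands next to O9 and O10, both of which do. The ring is therefore one atom further off from the atoms that gain or lose a bond.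

One product is the same in both: an epoxide, a three-membered ring of two carbons and one oxygen. The other is the carboxylic acid that keeps the ring of its member.

Which barrier is the lower is said only for gaps over 1.0 kcal/mol; the zero of both barriers is the separated molecules; the barriers are told in electronic energy, in the gas phase; both levels are asked on one set of geometries, optimised at B3LYP-D3(BJ)/def2-SVP.

At B3LYP-D3(BJ)/def2-SVP the barrier is 9.7 kcal/mol for the pentafluorophenyl member and 11.5 kcal/mol for the 4-chlorophenyl member: the pentafluorophenyl member has the lower one, by 1.8 kcal/mol.

At B3LYP-D3(BJ)/def2-TZVP the calculation gives 10.9 kcal/mol for the pentafluorophenyl member and 13.2 kcal/mol for the 4-chlorophenyl member: the two lie 2.3 kcal/mol apart, and the pentafluorophenyl member has the lower barrier.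

The change from B3LYP-D3(BJ)/def2-SVP to B3LYP-D3(BJ)/def2-TZVP moves the pentafluorophenyl member's barrier by +1.2 kcal/mol and the 4-chlorophenyl member's by +1.7 kcal/mol; taken as the 4-chlorophenyl member's barrier less the pentafluorophenyl member's, the gap is +1.8 kcal/mol at B3LYP-D3(BJ)/def2-SVP and +2.3 kcal/mol at B3LYP-D3(BJ)/def2-TZVP, a move of 0.5 kcal/mol.

For the 551 pairs counted in this class, which 404 reactions make up, the same change of level moves a barrier by 1.8 kcal/mol in the median and a pair's gap by 0.5 kcal/mol, sizes without sign; eight of ten gaps move by 1.0 kcal/mol or less; counted over the 390 pairs whose gap is called at B3LYP-D3(BJ)/def2-SVP: the same order at B3LYP-D3(BJ)/def2-TZVP in 355, the other order in none, too close to call in 35; this pair is among those counted.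

For a further pair of this class, what the gap is at B3LYP-D3(BJ)/def2-SVP serves as the estimate at B3LYP-D3(BJ)/def2-TZVP, and 1.0 kcal/mol is what eight of ten keep within; a barrier by itself moves by 1.8 kcal/mol in the median, at least twice as far as a gap (0.5 kcal/mol); these numbers leave aside how near either level comes to the truth.

This pair's gap moves by 0.5 kcal/mol, within the 1.0 kcal/mol that eight of ten keep; the pair's order holds: the pentafluorophenyl member has the lower barrier at B3LYP-D3(BJ)/def2-SVP and at B3LYP-D3(BJ)/def2-TZVP.

How often such an estimate holds was counted on some computed cases of the class; for further cases it may hold less often.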